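`CC(=O)[C:4]#[N+:7][S-:1].[CH2:5]=[O:9]`

Student: One saddle point seems to come with many barriers, so which number is the barrier of this step?

Tutor: The bonds to be made are C4-C5 and S1-O9, in the reaction `CC(=O)[C:4]#[N+:7][S-:1].[CH2:5]=[O:9]>>CC(=O)[C:4]1=[N:7][S:1][O:9][CH2:5]1`. C5-O9 drops to a single bond, and C4-N7, drawn as a triple bond on the left, is drawn as a double bond on the right. C4 bears the acetyl group, N7 carries a formal plus charge and S1 a formal minus charge. A five-membered ring closes through C4, N7, S1, O9 and C5.

As drawn, from left to right, this step is a 1,3-dipolar cycloaddition of a nitrile sulfide to a carbonyl group. This way round is computed here as a rival to the other one; whether partners of these two kinds take it in an experiment is not said here.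

Now your question can be put more exactly. How high is the saddle point above the separated molecules? How far does that height move as we go from one kind of energy to the next? And what happens to it when the count starts from the complex of the two partners?

Energies are given in electronic energy at ωB97M-V/def2-TZVP//B3LYP-D3(BJ)/def2-SVP in the gas phase, unless something else is named, and a barrier is counted from the separated molecules. Start with the bare electronic energy, where the calculation gives a 12.1 kcal/mol barrier in electronic energy above the separated molecules at ωB97M-V/def2-TZVP//B3LYP-D3(BJ)/def2-SVP in the gas phase. Vibrations enter next, and the zero-point correction brings us to a 13.8 kcal/mol barrier in electronic energy with zero-point energy above the separated molecules at ωB97M-V/def2-TZVP//B3LYP-D3(BJ)/def2-SVP in the gas phase. Enthalpy is the following rung, with a 12.7 kcal/mol barrier in enthalpy above the separated molecules at ωB97M-V/def2-TZVP//B3LYP-D3(BJ)/def2-SVP in the gas phase. On the rung after that, the step has a 25.1 kcal/mol barrier in free energy (harmonic, 1 atm) above the separated molecules at ωB97M-V/def2-TZVP//B3LYP-D3(BJ)/def2-SVP in the gas phase.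

The treatment of low modes after Grimme gives each vibration an entropy between that of a harmonic oscillator and that of a free rotor, closer to the rotor the softer the vibration is, while zero-point energy and enthalpy stay harmonic. On that treatment the calculation arrives at a 25.2 kcal/mol barrier in free energy (low modes after Grimme, 1 atm) above the separated molecules at ωB97M-V/def2-TZVP//B3LYP-D3(BJ)/def2-SVP in the gas phase.

The standard state comes next. For the harmonic treatment, the change of standard state leads to a 23.3 kcal/mol barrier in free energy (harmonic, 1 M) above the separated molecules at ωB97M-V/def2-TZVP//B3LYP-D3(BJ)/def2-SVP in the gas phase. For the treatment after Grimme, the same change leads to a 23.3 kcal/mol barrier in free energy (low modes after Grimme, 1 M) above the separated molecules at ωB97M-V/def2-TZVP//B3LYP-D3(BJ)/def2-SVP in the gas phase.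

So far every figure has had the separated molecules as its zero. The two partners can also form a complex at the reactant end of the path, and that minimum is a zero of its own. Counted from that complex, the step has an 18.3 kcal/mol barrier in electronic energy above the complex of the two partners at ωB97M-V/def2-TZVP//B3LYP-D3(BJ)/def2-SVP in the gas phase. On the same zero, the free energy comes out as a 21.3 kcal/mol barrier in free energy (harmonic, 1 M) above the complex of the two partners at ωB97M-V/def2-TZVP//B3LYP-D3(BJ)/def2-SVP in the gas phase.

The level of the geometries has its own distance between these two zeros. Counted from the complex of the two partners the barrier in electronic energy at B3LYP-D3(BJ)/def2-SVP in the gas phase is 7.9 kcal/mol higher than counted from the separated molecules. Keep basis-set superposition in mind: with a double-zeta basis, partners that sit close use each other's basis functions, so the complex and the saddle point both come out a few kcal/mol too low relative to the separated molecules.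

Where does the step lead? The step has a reaction energy in electronic energy between the minima at the two ends of the path at B3LYP-D3(BJ)/def2-SVP in the gas phase that comes to -17.3 kcal/mol. The path has a reaction energy in electronic energy between the minima at the two ends of the path at ωB97M-V/def2-TZVP//B3LYP-D3(BJ)/def2-SVP in the gas phase that comes to -31.2 kcal/mol.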